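`O=c1o[c:9](-c2ccccc2)[cH:1][cH:2][cH:4]1.C[C:5]#[CH:8]>>C[C:5]1=[CH:8][C@H:4]2C(=O)O[C@:9]1(c1ccccc1)[CH:1]=[CH:2]2`

`O=c1o[c:9](-c2ccccc2)[cH:1][cH:2][cH:4]1.[CH:8]#[CH:5]>>O=C1O[C@@:9]2(c3ccccc3)[CH:1]=[CH:2][C@@H:4]1[CH:8]=[CH:5]2`

Read from left to right, both reactions drawn here are of one class: each is a Diels-Alder reaction of a 2-pyrone with an alkyne.

The diene is the same in both reactions: a pyrone, a six-membered ring of one oxygen and five carbons, with a carbonyl carbon next to the ring oxygen. Going round the ring from that oxygen, away from the carbonyl, come C9, C1, C2 and C4, and C4 is bonded to the carbonyl carbon. These four carbons are the diene part. C9 carries a phenyl group, and C1, C2 and C4 each carry a hydrogen. The partner is an alkyne with the triple bond C8-C5. In both reactions two bonds form, C4-C8 and C9-C5, and no bond breaks. C8-C5 is a double bond in the product. In the product, C2-C1 is also a double bond, while C1-C9 and C4-C2 are single bonds.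

The one group that changes sits on C5. In the methyl member C5 carries a methyl group and the alkyne is propyne. In the hydrogen member C5 carries a hydrogen and the alkyne is acetylene. C8 carries a hydrogen in both. The changed group therefore stands directly on a reacting atom, the alkyne carbon that bonds to C9. Each product is a bicyclic lactone with C4 and C9 as bridgeheads. Three bridges join them: C1 and C2, then C8 and C5, then the carbonyl carbon and the ring oxygen.

The numbers compared are electronic energies in the gas phase; both levels are asked on one set of geometries, optimised at B3LYP-D3(BJ)/def2-SVP; a gap is called only where it is larger than 1.0 kcal/mol; the zero of both barriers is the separated molecules.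

For the methyl member the barrier at M06-2X/def2-TZVP is 24.9 kcal/mol, for the hydrogen member it is 23.1 kcal/mol; between the two lies a gap of 1.8 kcal/mol, the hydrogen member being the lower.

At ωB97M-V/def2-TZVP one finds a barrier of 24.5 kcal/mol for the methyl member and of 22.8 kcal/mol for the hydrogen member; the gap is 1.7 kcal/mol, and the lower barrier is the hydrogen member's.

Set against M06-2X/def2-TZVP, ωB97M-V/def2-TZVP moves the methyl member's barrier by -0.4 kcal/mol and the hydrogen member's by -0.3 kcal/mol; the gap, the hydrogen member's barrier less the methyl member's, goes from -1.8 kcal/mol to -1.7 kcal/mol: a move of 0.1 kcal/mol.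

For the 533 pairs counted in this class, which 315 reactions make up, barriers move by 0.5 kcal/mol in the median, gaps by 0.3 kcal/mol, each taken without its sign; in eight of ten pairs the gap moves by 0.6 kcal/mol at most; counted over the 319 pairs whose gap is called at M06-2X/def2-TZVP: the same order at ωB97M-V/def2-TZVP in 273, the other order in none, too close to call in 46; this pair is among those counted.

When a further pair of the class is taken up, what the gap is at M06-2X/def2-TZVP serves as the estimate at ωB97M-V/def2-TZVP, and 0.6 kcal/mol is what eight of ten keep within; a barrier by itself moves by 0.5 kcal/mol in the median, more than a gap (0.3 kcal/mol) but less than twice as far; how true either level is lies outside these numbers.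

With 0.1 kcal/mol, the move of this pair's gap lies within the 0.6 kcal/mol that eight of ten keep; the hydrogen member has the lower barrier at M06-2X/def2-TZVP and at ωB97M-V/def2-TZVP alike: the order holds.

How often such an estimate holds was counted on some computed cases of the class; for further cases it may hold less often.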